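Two structures stand on each side of the arrow: `O=C([C@@H:8](C)[NH:4]Cc1ccc(cc1F)OCc1cccc(c1)F)N.[N:9]1(C(c2c(cccc2)C1=O)=O)[O:7]>>Fc1cccc(c1)COc1ccc(c(F)c1)C[NH:4][C:8](C(N)=O)C.c1c2C(=O)[N:9]([OH:7])C(=O)c2ccc1`. What can be read off them? In the substrate, C8 carries a methyl group, a carboxamide group, N4 and H8. In the phthalimide oxyl, O7 sits on the imide nitrogen N9. On the right, C8-H8 breaks and H8-O7 forms. Read left to right, the step is a hydrogen atom transfer to the phthalimide N-oxyl radical.

The forecaster was given the structures, the bonds that change, the method and what was asked, and no number. What could be reasoned from so little? The forecaster thought that the two carbonyl groups of the imide would make O7 strongly electrophilic. The forecaster judged C8 to be an especially good donor of H8. It reasoned that the lone pair of N4 should stabilise the developing radical, and that the carboxamide group should delocalise the spin into its carbonyl. The methyl group was expected to add slight further stabilisation. The forecaster concluded that C8-H8 would be much weaker than an ordinary secondary carbon-hydrogen bond, and it expected an exergonic step. Aligning C8-H8 with the nitrogen lone pair and the amide pi system should cost a little. The forecaster weighed these points and guessed a number for the free energy barrier. The forecaster reasoned that an exergonic step should have a somewhat early transition state. It expected C8-H8 to be stretched only moderately there, and it expected the forming H8-O7 bond to remain the longer of the two.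

Before any energy can be weighed, the terms must be fixed: the scale is gas-phase free energy (low modes after Grimme, 298 K, 1 atm), from the complex of both partners. Both geometries and energies were taken from a neural network potential, OrbMol v2. The potential imitates ωB97M-V/def2-TZVPD. Electronic energies were corrected by a small network trained on like steps at the potential's target DFT level.

How high is the step, then? The calculation arrives at an activation barrier of 10.0 kcal/mol. The blind guess of 10.0 kcal/mol for the barrier was right to the printed digit. And what separates the two sides of the arrow? The step comes with a reaction energy of -6.1 kcal/mol from one end of the path to the other, the products lying together as one complex. The barrier is counted from a single conformer and arrangement of the partners, and a lower one is not ruled out.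

Energies alone leave the geometry open. N4 is bonded to C8, and N9 to O7. What do those bonds measure across the three pictures? For C8-N4 the optimised structures give C8-N4 of length 1.45 Å at the path's start, C8-N4 measuring 1.39 Å at the saddle point and C8-N4 measuring 1.36 Å at the product end of the path. For N9-O7 they give N9-O7 of length 1.25 Å in the path's first minimum, N9-O7 measuring 1.32 Å at the transition state and N9-O7 measuring 1.36 Å at the path's product end.

That leaves the transfer itself. How much does the bond to be broken stretch? Computed values for it are C8-H8 measuring 1.10 Å at the reactant end and C8-H8 measuring 1.22 Å at the saddle. The forecast of 1.26 Å for C8-H8 was 0.04 Å too long. And how close does H8 stand to O7? The calculation finds H8-O7 measuring 0.97 Å at the path's end and H8-O7 measuring 1.42 Å in the transition structure. The forecast of 1.29 Å for H8-O7 proved 0.13 Å too short. Not drawn is a hydrogen bond at the end, from a hydrogen on nitrogen that stays on its atom to a carbonyl oxygen (two bonds from N9). The correction enters the electronic energy only, and the thermal terms are the potential's own.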